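Let us begin with what the forecaster could see, and what not. It had the drawn structures, the list of bonds that change, and the questions to be answered. It had no number from the calculation. You are in the same position for the next few minutes, so look at the drawing with me.

Partner A is `C[CH:7]=O`, which bears H7 and C7, and partner B is `C/[C:8](O)=[C:6](/N)O`, which bears C6 and C8. In partner A, C7 is a carbonyl carbon that carries a methyl group and the hydrogen H7. In partner B, C6 and C8 are joined by a double bond. C6 carries an amino group and a hydroxyl group, and C8 carries a methyl group and a hydroxyl group. The product is `C[C:7](=O)[C:8](C)(O)[CH:6](N)O`. What has to happen? C8-C7 forms, C6-H7 forms, C7-H7 breaks, and C6-C8 drops to a single bond. The four reacting atoms C7, H7, C6 and C8 make a ring of four atoms at the transition state.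

How did the forecaster go on from there? The forecaster reasoned that a four-membered ring at the saddle point should by itself make the step costly. It reasoned that the amino group on C6 would push electron density toward C8, so that C8 should attack the carbonyl carbon C7 as a nucleophile. The forecaster pictured positive charge growing on C6, where the amino and hydroxyl groups would steady it, and it thought that H7 would then cross over with hydride-like character. Such polarity was expected to ease the climb, but the forecaster thought that the cost of the ring and of breaking a strong bond from carbon to hydrogen would remain. On the geometry, the forecaster expected the new bond between the two carbons to be on its way yet still stretched, since it thought that the polar attack would go ahead of the rest. The bond from C7 to H7 was expected to be only somewhat stretched, since the forecaster thought that the hydrogen transfer would trail. Weighing one against the other, the forecaster judged that the transition state would be central.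

Now the calculation, one item at a time. Start with the geometry of the ring. Where does the carbon-carbon contact stand? The optimised saddle point has C8-C7 at 1.60 Å at the transition state, and the same bond ends as C8-C7 at 1.54 Å at the product end of the path. The blind forecast of 2.10 Å for C8-C7 at the transition state came out 0.50 Å too long.

And the hydrogen? It starts with C7-H7 at 1.12 Å at the reactant end of the path, and the saddle point shows C7-H7 at 1.32 Å at the transition state. For this bond, the forecast of 1.32 Å for C7-H7 came out exactly right, which counts as a hit. On the receiving side of the hydrogen you find C6-H7 at 1.65 Å.

How far have the bonds come in terms of bond order? A word on definitions: the bond orders are of Wiberg's kind, in the IAO basis and the charges are IAO charges, at B3LYP-D3(BJ)/def2-SVP. By that measure C8-C7 has covered 90% of the way to its product bond order at the transition state, while C7-H7 has covered 38% of the way to its product bond order. For the third bond, C6-H7 has covered 30% of the way to its product bond order. Regarding the sequence of events, along the path C7-H7 lags behind C8-C7, and along the path C7-H7 and C6-H7 change together. In the calculation the three forming and breaking bonds have made 53% of their change in bond order on average at the transition state. As to the position of the saddle point, the blind forecast that the transition state would be central holds: the transition state is central.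

That leaves the height of the climb. The convention is this: the level is ωB97M-V/def2-TZVP//B3LYP-D3(BJ)/def2-SVP in the gas phase and the energies are given in electronic energy, unless something else is named; a barrier is counted from the separated molecules. The computed path has a barrier in electronic energy above the separated molecules at ωB97M-V/def2-TZVP//B3LYP-D3(BJ)/def2-SVP in the gas phase that comes to 26.4 kcal/mol. On the energy, the blind forecast of 38.0 kcal/mol for the barrier in electronic energy above the separated molecules at ωB97M-V/def2-TZVP//B3LYP-D3(BJ)/def2-SVP in the gas phase came out 11.6 kcal/mol too high.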